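`CC[S:7][O:9][CH2:8][C:1]#[C:4]CC(C)C`

The sulfur S7 carries an ethyl group and is bonded to O9, O9 is bonded to the methylene carbon C8, and C8 is bonded to the alkyne carbon C1; the other alkyne carbon, C4, bears an isobutyl group. The reaction as drawn is `CC[S:7][O:9][CH2:8][C:1]#[C:4]CC(C)C>>CC[S@:7](=[O:9])[C:4](CC(C)C)=[C:1]=[CH2:8]`. As drawn, from left to right, this step is a [2,3]-sigmatropic rearrangement of a propargylic sulfenate to an allenyl sulfoxide. Read from the drawing, C4-S7 forms and C8-O9 breaks. The bond O9-S7 rises to a double bond, C4-C1 drops from triple to double, and C1-C8 gains double-bond character. In the product C1 is the middle carbon of an allene, with C8 as its methylene end and C4 bearing the sulfur and the isobutyl group. At the transition state S7, O9, C8, C1 and C4 form a ring of five atoms.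

From these structures the forecaster reasoned that a weak sulfur-oxygen single bond and a carbon-oxygen single bond would give way to a much stronger sulfur-oxygen double bond and a new carbon-sulfur bond. It expected a clearly downhill step, with some cost for turning an internal alkyne into a terminal allene. The forecaster judged the five-membered transition state geometrically easy to reach. It reasoned that well-synchronized bond changes and the downhill drive would pull that transition state early. The climb to it should therefore be easy.

Now to the energies: here the level is ωB97M-V/def2-TZVP//B3LYP-D3(BJ)/def2-SVP in the gas phase, energies are told in electronic energy and a barrier is measured from the reactant at its lowest located minimum, save where something else is named. The calculation finds a 23.9 kcal/mol barrier at ωB97M-V/def2-TZVP//B3LYP-D3(BJ)/def2-SVP in the gas phase, in electronic energy, above the reactant at its lowest located minimum. The blind forecast of 12.0 kcal/mol for the barrier in electronic energy above the reactant at its lowest located minimum at ωB97M-V/def2-TZVP//B3LYP-D3(BJ)/def2-SVP in the gas phase turned out 11.9 kcal/mol too low. With zero-point energy included, the saddle point shows a 22.0 kcal/mol barrier at ωB97M-V/def2-TZVP//B3LYP-D3(BJ)/def2-SVP in the gas phase, in electronic energy with zero-point energy, above the reactant at its lowest located minimum. Next comes a 21.9 kcal/mol barrier at ωB97M-V/def2-TZVP//B3LYP-D3(BJ)/def2-SVP in the gas phase, in enthalpy, above the reactant at its lowest located minimum. The harmonic free energy gives a 22.6 kcal/mol barrier at ωB97M-V/def2-TZVP//B3LYP-D3(BJ)/def2-SVP in the gas phase, in free energy (harmonic, 1 atm), above the reactant at its lowest located minimum.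

The treatment of low modes after Grimme gives each vibration an entropy between that of a harmonic oscillator and that of a free rotor, closer to the rotor the softer the vibration, while zero-point energy and enthalpy stay harmonic. That treatment yields a 22.3 kcal/mol barrier at ωB97M-V/def2-TZVP//B3LYP-D3(BJ)/def2-SVP in the gas phase, in free energy (low modes after Grimme, 1 atm), above the reactant at its lowest located minimum. Under the other standard state the harmonic treatment shows a 22.6 kcal/mol barrier at ωB97M-V/def2-TZVP//B3LYP-D3(BJ)/def2-SVP in the gas phase, in free energy (harmonic, 1 M), above the reactant at its lowest located minimum. The low-mode treatment there yields a 22.3 kcal/mol barrier at ωB97M-V/def2-TZVP//B3LYP-D3(BJ)/def2-SVP in the gas phase, in free energy (low modes after Grimme, 1 M), above the reactant at its lowest located minimum.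

The step ends with a reaction energy of -1.9 kcal/mol at ωB97M-V/def2-TZVP//B3LYP-D3(BJ)/def2-SVP in the gas phase, in electronic energy, between the reactant and the product, each at its lowest located minimum. The blind forecast of -22.0 kcal/mol for the reaction energy in electronic energy between the reactant and the product, each at its lowest located minimum at ωB97M-V/def2-TZVP//B3LYP-D3(BJ)/def2-SVP in the gas phase turned out 20.1 kcal/mol too low. The path itself closes with a reaction energy of -0.5 kcal/mol at ωB97M-V/def2-TZVP//B3LYP-D3(BJ)/def2-SVP in the gas phase, in electronic energy, between the minima at the two ends of the path. The same two minima show a reaction energy of 8.6 kcal/mol at B3LYP-D3(BJ)/def2-SVP in the gas phase, in electronic energy, between the minima at the two ends of the path.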